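`C[NH:7][CH:1](C)[CH2:5][CH:3]=O`

The ring of atoms in which the bonds change counts four at the saddle point, N7, C1, C5 and C3, in this step: `C[NH:7][CH:1](C)[CH2:5][CH:3]=O>>C[CH:1]=[CH2:5].C[NH:7][CH:3]=O`.

Sorted by what happens to the bonds, this step stands with steps that start from one molecule, from two public data sets, recomputed at one level, in which likewise a carbon-nitrogen bond forms, a carbon-carbon bond breaks, a carbon-nitrogen bond breaks and a carbon-carbon single bond becomes a double bond. The sorting looks at the changing bonds and at which of them share an atom, at nothing beyond in the molecule; the members hold up to 10 non-hydrogen atoms.

What is the starting molecule? It is `C[NH:7][CH:1](C)[CH2:5][CH:3]=O`, an open chain that holds a secondary amine and an aldehyde. N7 bears a methyl group and one hydrogen, and its link to the aldehyde carbon C3 runs through C1 and C5. C1 is a methine carbon that carries a methyl group beside N7 and C5. C5 is a methylene between C1 and C3. C3 carries a double bond to oxygen and one hydrogen.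

Which bonds change, and between which atoms? N7-C3 forms, a new bond from the amine nitrogen to the aldehyde carbon. C5-C3 breaks, which parts the aldehyde carbon from the methylene. C1-N7 breaks, which parts the nitrogen from the methine carbon. C1-C5 rises to a double bond, in the same step.

What is new in the products? The one chain has become two molecules. `C[CH:1]=[CH2:5]` is propene, whose double bond joins C1 and C5, with C5 now a methylene end. `C[NH:7][CH:3]=O` is an amide: C3 now bears N7 in place of C5.

Both barriers count from the minimum at the reactant end of the path, at B3LYP-D3(BJ)/def2-SVP, with geometries and harmonic frequencies of that level, as an ideal gas at 298.15 K and 1 atm; in this class one molecule passes through the saddle point. To the electronic barrier are added the changes in zero-point energy and thermal enthalpy and the entropy term, which is minus the temperature times the change in entropy. -1.6 kcal/mol: that is the correction of this step, whose barrier is 55.1 kcal/mol in electronic energy and 53.5 kcal/mol in free energy. 387 steps of the class are counted: their median correction is -1.9 kcal/mol, and four of five run from -3.4 kcal/mol to -0.8 kcal/mol; this step's correction lies inside that range. With 1.9 kcal/mol taken off, the electronic barrier met the barrier in free energy within 1.5 kcal/mol in at least four of five counted steps; the same serves for a further step of the class. Applied here the rule yields 53.2 kcal/mol, the calculation 53.5 kcal/mol; that leaves 0.3 kcal/mol, which is inside the margin.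

How often such an estimate holds was counted on some computed cases of the class; for further cases it may hold less often.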